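`C[C@:1]1(C2CC2)[CH2:7][CH:6]=[N:9]1>>C/[C:1](C1CC1)=[N:9]\[CH:6]=[CH2:7]`

`C[C@@:1]1(c2ccncc2)[CH2:7][CH:6]=[N:9]1>>C/[C:1](c1ccncc1)=[N:9]\[CH:6]=[CH2:7]`

Taken from left to right as drawn, the one reaction is a four-electron ring opening of a 1-azetine and so is the other.

The single change between the two reactions is the group on C1: a cyclopropyl group in the cyclopropyl member, and in the 4-pyridyl member a pyridine ring joined through the carbon opposite its ring nitrogen. On the left-hand side of both members stands a four-membered ring of C1, C7, C6 and N9. C1 is a quaternary ring carbon bearing a methyl group and the changed group, C7 is a methylene carbon, C6 carries one hydrogen and is double-bonded to N9, and N9 closes the ring through a single bond to C1. On the right-hand side stands an open chain with the atoms in the order C1, N9, C6, C7, ending in a terminal methylene at C7. The bond C7-C1 breaks, and the ring is lost with it. N9-C1 rises to a double bond, C7-C6 rises to a double bond, and C6-N9 drops to a single bond. No pair of atoms unbonded on the left-hand side is bonded on the right-hand side. The changed group sits directly on C1 on both sides: on the left-hand side C1 is the ring atom shared by C7-C1 and N9-C1, and on the right-hand side it is the carbon end of the double bond N9-C1.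

Only the medium changes; the reaction energies stay electronic and at B3LYP-D3(BJ)/def2-SVP; reaction energies are ranked with their signs, the more negative being the lower, and not ranked at 1.0 kcal/mol or less apart; the structures of reactants and products were optimised once, in the gas phase, and both media use them; one definition serves both members: right-hand side less left-hand side, taken between the reactant and the product, each at its lowest located minimum.

In the gas phase the reaction energy of the cyclopropyl member is -10.3 kcal/mol and that of the 4-pyridyl member -11.7 kcal/mol: a difference of 1.4 kcal/mol, and the 4-pyridyl member lies lower.

The reaction energies in a conductor-like polarizable continuum model of acetonitrile are -9.7 kcal/mol (the cyclopropyl member) and -11.0 kcal/mol (the 4-pyridyl member); the 4-pyridyl member's reaction energy is the lower of the two, by 1.3 kcal/mol.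

The difference, the 4-pyridyl member's reaction energy less the cyclopropyl member's, is what a formal exchange would cost or give: the 4-pyridyl member's reaction forwards together with the cyclopropyl member's backwards.

The cyclopropyl member's reaction energy shifts by +0.6 kcal/mol between the gas phase and the conductor-like model of acetonitrile; the 4-pyridyl member's shifts by +0.7 kcal/mol; with its sign, the difference is -1.4 kcal/mol before and -1.3 kcal/mol after the change, 0.1 kcal/mol apart.

The count for this class covers 313 pairs built from 264 reactions: by size, reaction energies shift by 0.9 kcal/mol in the median and differences change by 0.4 kcal/mol; eight in ten differences change by no more than 0.8 kcal/mol; for the 232 pairs that can be ranked in the gas phase, the ranking in the conductor-like model of acetonitrile is the same in 218, reversed in none and too close to call in 14; this pair was itself counted.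

If a further pair from the class is to be judged, the difference in the gas phase is kept as the estimate in the conductor-like model of acetonitrile, with 0.8 kcal/mol either way covering eight cases out of ten; the ranking is kept in 218 of 232 ranked pairs; one reaction energy alone shifts by 0.9 kcal/mol in the median, at least double the 0.4 kcal/mol of a difference; what is measured is the change of medium, not the error of the continuum model.

Held against that rule, this pair's difference changes by 0.1 kcal/mol, within the rule's 0.8 kcal/mol; in the gas phase as in the conductor-like model of acetonitrile, the lower reaction energy belongs to the 4-pyridyl member.

How often such an estimate holds was counted on some computed cases of the class; for further cases it may hold less often.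

With the geometries unchanged, a better level, ωB97M-V/def2-TZVP, gives gas-phase reaction energies of -5.4 kcal/mol for the cyclopropyl member and -4.7 kcal/mol for the 4-pyridyl member. By those values the two reaction energies are too close to rank. In acetonitrile, by the same solvent shifts as above, they become -4.8 kcal/mol for the cyclopropyl member and -4.0 kcal/mol for the 4-pyridyl member, so there the two reaction energies are too close to rank.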